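Bonds to make and break in `COC(=O)[C:5](S(C)(=O)=O)=[N+:7]=[N-:9].CC(=O)[C:4]#[CH:1]>>COC(=O)[C@:5]1(S(C)(=O)=O)[N:7]=[N:9][CH:1]=[C:4]1C(C)=O`: C5-C4 and N9-C1 form, and nothing breaks outright. C5-N7 drops to a single bond. C4-C1 is a triple bond on the left and a double bond on the right. N7-N9 is drawn double on both sides. C5 carries the ester group and the methylsulfonyl group, C4 carries the acetyl group, and C1 carries its hydrogen. The product is a five-membered ring of C5, N7, N9, C1 and C4, and C5 keeps both of its groups as a ring carbon.

The step drawn here, read from left to right, is a 1,3-dipolar cycloaddition of a diazo compound to an alkyne.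

At the saddle point the reacting atoms form a ring of five atoms. The saddle point and the minima on both sides were optimised at B3LYP-D3(BJ)/def2-SVP, and every other level here is a single point on those geometries. The structures stay fixed through all of this, so each level answers one thing: what energy does it assign to them?

How high is the barrier at the geometry's own level? What do the other levels give for the barrier and the reaction energy, and how large is each shift? For each level I want those three items, taken in order of name, one basis set and then one functional after another.

Bookkeeping note for later: barriers are counted from the separated molecules; unless something else is named they are given in electronic energy, in the gas phase, at B3LYP-D3(BJ)/def2-SVP. The starting figure for the climb is an 8.3 kcal/mol barrier in electronic energy above the separated molecules at B3LYP-D3(BJ)/def2-SVP in the gas phase. Across the whole step the calculation has a reaction energy in electronic energy between the separate, relaxed molecules of the two sides at B3LYP-D3(BJ)/def2-SVP in the gas phase that comes to -54.0 kcal/mol.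

What does a change of basis set alone do? This single point gives an 8.6 kcal/mol barrier in electronic energy above the separated molecules at B3LYP-D3(BJ)/6-31G(d)//B3LYP-D3(BJ)/def2-SVP in the gas phase. For the whole step it has a reaction energy in electronic energy between the separate, relaxed molecules of the two sides at B3LYP-D3(BJ)/6-31G(d)//B3LYP-D3(BJ)/def2-SVP in the gas phase that comes to -54.1 kcal/mol. Against the starting figure, in electronic energy in the gas phase, the change from B3LYP-D3(BJ)/def2-SVP to B3LYP-D3(BJ)/6-31G(d)//B3LYP-D3(BJ)/def2-SVP moves the barrier, counted from the separated molecules, by 0.4 kcal/mol, which counts as about the same.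

Now another functional in two basis sets. The first of the pair comes out with a 12.5 kcal/mol barrier in electronic energy above the separated molecules at M06-2X/6-31G(d)//B3LYP-D3(BJ)/def2-SVP in the gas phase. Its figure for the whole step is a reaction energy in electronic energy between the separate, relaxed molecules of the two sides at M06-2X/6-31G(d)//B3LYP-D3(BJ)/def2-SVP in the gas phase that comes to -54.4 kcal/mol. As a shift, in electronic energy in the gas phase, the change from B3LYP-D3(BJ)/def2-SVP to M06-2X/6-31G(d)//B3LYP-D3(BJ)/def2-SVP raises the barrier, counted from the separated molecules, by 4.2 kcal/mol.

The second of the pair has a 14.1 kcal/mol barrier in electronic energy above the separated molecules at M06-2X/6-311+G(d,p)//B3LYP-D3(BJ)/def2-SVP in the gas phase. Beside it stands a reaction energy in electronic energy between the separate, relaxed molecules of the two sides at M06-2X/6-311+G(d,p)//B3LYP-D3(BJ)/def2-SVP in the gas phase that comes to -49.7 kcal/mol. Its shift: in electronic energy in the gas phase, the change from B3LYP-D3(BJ)/def2-SVP to M06-2X/6-311+G(d,p)//B3LYP-D3(BJ)/def2-SVP raises the barrier, counted from the separated molecules, by 5.8 kcal/mol.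

On to a third functional. The single point there yields a 14.2 kcal/mol barrier in electronic energy above the separated molecules at PBE0-D3(BJ)/def2-TZVP//B3LYP-D3(BJ)/def2-SVP in the gas phase. The whole step comes with a reaction energy in electronic energy between the separate, relaxed molecules of the two sides at PBE0-D3(BJ)/def2-TZVP//B3LYP-D3(BJ)/def2-SVP in the gas phase that comes to -51.3 kcal/mol. Written as a shift, in electronic energy in the gas phase, the change from B3LYP-D3(BJ)/def2-SVP to PBE0-D3(BJ)/def2-TZVP//B3LYP-D3(BJ)/def2-SVP raises the barrier, counted from the separated molecules, by 5.9 kcal/mol.

One level remains. Here the calculation arrives at a 20.2 kcal/mol barrier in electronic energy above the separated molecules at ωB97X-D/def2-TZVP//B3LYP-D3(BJ)/def2-SVP in the gas phase. For the whole step there is a reaction energy in electronic energy between the separate, relaxed molecules of the two sides at ωB97X-D/def2-TZVP//B3LYP-D3(BJ)/def2-SVP in the gas phase that comes to -46.3 kcal/mol. Last item in these notes: in electronic energy in the gas phase, the change from B3LYP-D3(BJ)/def2-SVP to ωB97X-D/def2-TZVP//B3LYP-D3(BJ)/def2-SVP raises the barrier, counted from the separated molecules, by 11.9 kcal/mol.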